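`C/[N:6]=[CH:7]/[CH:4]=[C:8](/c1ccco1)[O:5][SiH:2](C)C`

N6-Si2 to make, O5-Si2 to break: can you find both in `C/[N:6]=[CH:7]/[CH:4]=[C:8](/c1ccco1)[O:5][SiH:2](C)C>>C[N:6](/[CH:7]=[CH:4]\[C:8](c1ccco1)=[O:5])[SiH:2](C)C`? The step drawn here, read from left to right, is a 1,5-shift of a silyl group from oxygen to nitrogen.

Look at the reactant on the left. Its backbone is a chain of five atoms, N6, C7, C4, C8 and O5, linked in that order. N6 carries a methyl group and is double-bonded to C7. C7 bears one hydrogen and is joined by a single bond to C4. C4 bears one hydrogen as well and is double-bonded to C8. What sits on C8? A furan ring, attached through the ring carbon next to the furan oxygen, and O5, held to C8 by a single bond. O5 stands at the end of the chain and carries the silyl group through Si2. And Si2 itself? It bears one hydrogen and two methyl groups, and these stay on it from left to right. The methyl group on N6 and the furan ring on C8 stay in place too, C7 and C4 each keep their hydrogen, and no bond of the furan ring changes.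

Now walk along the chain. O5-Si2 breaks and N6-Si2 forms, so the silyl group ends up on the nitrogen. Four further bonds change, all inside the chain. N6-C7 drops to a single bond. C7-C4 rises to a double bond. C4-C8 drops to a single bond. C8-O5 rises to a double bond. On the right stands `C[N:6](/[CH:7]=[CH:4]\[C:8](=[O:5])c1ccco1)[SiH:2](C)C`: N6 bears the methyl group, C7 and Si2 by single bonds, and C8 bears the furan ring and a carbonyl oxygen, O5.

Counted from the reactant at its lowest located minimum; in this class one molecule passes through the saddle point; all at B3LYP-D3(BJ)/def2-SVP in the gas phase, the geometries and harmonic frequencies too. Added here is the change in zero-point energy, the energy that a molecule's vibrations keep even at absolute zero. 5.8 kcal/mol in electronic energy, 6.4 kcal/mol with zero-point energy: a correction of +0.6 kcal/mol. Over 46 counted reactions of the class: a median of +0.5 kcal/mol, +0.3 kcal/mol to +0.9 kcal/mol for four in five. Adding 0.5 kcal/mol to the electronic barrier of each of these reactions gave the one with zero-point energy to within 0.4 kcal/mol in at least four cases in five: the margin to keep. Here: 5.8 kcal/mol plus 0.5 kcal/mol makes 6.3 kcal/mol, against 6.4 kcal/mol computed: 0.1 kcal/mol apart, inside the margin.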